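`C/[CH:2]=[N+:5](/C)[O-:7].C/[N:1]=[CH:3]/CC(F)F`

Two new bonds have to be made, C2-N1 and O7-C3, and both can be read from the drawn reaction: `C/[CH:2]=[N+:5](/C)[O-:7].C/[N:1]=[CH:3]/CC(F)F>>C[C@@H:2]1[N:5](C)[O:7][C@H:3](CC(F)F)[N:1]1C`. As drawn, from left to right, this step is a 1,3-dipolar cycloaddition of a nitrone to an imine. The molecule on the left is the nitrone, a three-atom chain of C2, N5 and O7 with a formal positive charge on N5 and a formal negative charge on O7. C2 bears a methyl group and a hydrogen, and N5 bears a methyl group of its own. The imine partner has a double bond between N1 and C3; N1 bears a methyl group, and C3 bears a hydrogen and a difluoroethyl group. On the right stands a single molecule, a saturated five-membered ring with no formal charges, running C2, N5, O7, C3, N1 and back to C2. C2-N1 joins the nitrone's carbon to the imine's nitrogen, and O7-C3 joins the nitrone's oxygen to the imine's carbon. C2-N5 drops to a single bond and N1-C3 drops to a single bond; no bond breaks. In the product, C2 and C3 are stereocentres, each drawn with a set configuration. The comparison is of electronic energies in the gas phase; both levels are run on one set of geometries, from B3LYP-D3(BJ)/def2-SVP; by reaction energy is meant the difference between the separate, relaxed molecules of the two sides. For this step the calculation gives a reaction energy of -24.8 kcal/mol at B3LYP-D3(BJ)/def2-SVP and of -26.8 kcal/mol at ωB97M-V/def2-TZVP: a shift of -2.0 kcal/mol. For this class (73 counted steps), the same change of level shifts the reaction energy by -2.9 kcal/mol in the median, by -5.4 kcal/mol to -1.5 kcal/mol in eight of ten; among those counted, this step lies inside that span. With a further step of this class in hand, take 2.9 kcal/mol off its reaction energy at B3LYP-D3(BJ)/def2-SVP to estimate the one at ωB97M-V/def2-TZVP; the margin is 2.5 kcal/mol, as far as that span reaches from the median; the margin is on the shift between the two levels alone, not on how accurate either level is. On this step: -24.8 kcal/mol less 2.9 kcal/mol gives -27.7 kcal/mol, against -26.8 kcal/mol at ωB97M-V/def2-TZVP; the difference, 0.9 kcal/mol, is inside the margin.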